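On both sides of the step stand the same fused heteroaromatic core, a pyrimidine ring sharing an edge with a pyridine ring, and the same aryl ring attached to it. The structure is `Cc1ncc2c(n1)n[c:10]([NH2:1])[c:8](-[c:7]1[c:2]([CH3:9])ccc[c:4]1[Cl:5])[cH:6]2`. The moving part is C7-C8, the link from the aryl ring to the core.

No bond forms or breaks: this is a rotation about the bond linking two aromatic rings, by way of the flat form. The core also carries a methyl group on its pyrimidine ring, at the far end from C7-C8. The origin of energies and geometries is OrbMol v2, a neural network potential. The drawing fixes the contacts along the path. Of the four atoms beside the axis, C2 bears a methyl group, C4 bears a chlorine, C10 bears an amino group and C6 bears a hydrogen. The chosen passage pairs these atoms as follows: in the flat form C2 lines up with C6, and C4 with C10.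

Reading the drawing alone, the forecaster saw an aryl ring with both positions beside the axis occupied, facing a small partner in H6 and a medium one in the amino group on C10, and judged that such a triply substituted biaryl would start with its rings almost at right angles, conjugation across C7-C8 being unable to compete. A small tilt away from the right angle seemed likely, for H1 could lean weakly toward the chlorine or the ring face, and the sides were unequal. In the passage, the forecaster rated the methyl group against a bare hydrogen as a moderate clash, eased by H9 rotating to present a gentle profile. The real cost was placed at the chlorine against the amino nitrogen and its hydrogen. That cost seemed open to relief, as the amino group could pyramidalize or twist, could bend toward the adjacent ring nitrogen, and held its polar bond to H1 toward the chlorine with mild attraction. The forecaster also foresaw the central bond stretching, the exocyclic angles splaying and the rings buckling. Comparable passages had seemed to cost a moderate amount, and the forecaster committed to a figure just above that norm, for an axis hindered but not fully locked.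

The calculation then followed the aryl ring from the starting form to the final form. The potential was built to copy ωB97M-V in def2-TZVPD. The geometry comes first. The twist of one ring against the other reads 10° at the top of the barrier, against about 85° in the starting form and about 90° in the final form. For the twist at the start the guess, 85°, equals what was computed. The dihedral angle C2-C7-C8-C10 measures 174° at the top of the barrier. The contacts on each edge of the core read as follows. Where C2 passes C6, H9···H6 closes to 1.94 Å at the top of the barrier. Where C4 passes C10, the nearest approach is Cl5···H1 at 2.19 Å. The frame around the axis gives the remaining geometry. The angle C7-C8-C10 passes from 120° through 131° at the top of the barrier to 120°. In the starting form C7-C8 is 1.49 Å, at the top of the barrier 1.50 Å, in the final form 1.49 Å.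

The energies complete the account. The zero is the starting minimum, with gas-phase electronic energy. The turn meets a barrier of 35.2 kcal/mol. The path was traced from a single initial conformer. End minus start is 0.0 kcal/mol, too little to call one the lower. The passage with C2 facing C10 was not computed. On the barrier the forecaster named 21.0 kcal/mol, which is 14.2 kcal/mol too low.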